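For the step `C[C:3](=[O:8])[N:1](C)[SiH2:6]C(F)(F)F>>C/[C:3]([O:8][SiH2:6]C(F)(F)F)=[N:1]\C`, how high is the barrier, what lengths do Si6-O8 and Si6-N1 have at the transition state, and what does that transition state look like?

The forecaster saw these structures, the bonds that change, the level and the medium, and it saw no number of the calculation. The drawing shows Si6 on N1, with two hydrogens and the trifluoromethyl group as its other substituents. N1 carries a methyl group and is joined to C3. C3 carries a second methyl group and the carbonyl oxygen O8. On the product side Si6 sits on O8. The Si6-O8 bond forms and the Si6-N1 bond breaks. N1-C3 rises to a double bond and C3-O8 drops to a single bond. The step drawn here, read from left to right, is a 1,3-shift of a silyl group from nitrogen to oxygen.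

The forecaster reasoned that the nitrogen lone pair made O8 nucleophilic. The forecaster pictured Si6 bonded to N1 and O8 at once, in a trigonal-bipyramidal arrangement. The forecaster thought that silicon would tolerate this arrangement well. The trifluoromethyl group should make Si6 more willing to accept the extra ligand and should lower the barrier. The forecaster judged that the strong new silicon-oxygen bond would roughly balance the silicon-nitrogen bond lost plus the cost of giving up the carbonyl. The reaction should then be close to thermoneutral, and the transition state should be central. The forecaster concluded with one figure for the barrier and one for each of the two distances.

Now to the calculation, beginning with the bond that breaks. The optimised reactant has Si6-N1 measuring 1.79 Å at the reactant end of the path. The transition state has Si6-N1 measuring 2.06 Å at the transition state. The forecast of 2.05 Å for Si6-N1 came out 0.01 Å too short, which counts as a hit.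

The bond that forms ends with Si6-O8 measuring 1.72 Å at the product end of the path. The transition state holds Si6-O8 measuring 1.85 Å at the transition state. The forecast of 2.00 Å for Si6-O8 came out 0.15 Å too long, which counts as a hit.

The height of the climb comes next. Energies are given in electronic energy at ωB97M-V/def2-TZVP//B3LYP-D3(BJ)/def2-SVP in the gas phase, unless something else is named, and a barrier is counted from the minimum at the reactant end of the path. For this step the calculation gives a 6.7 kcal/mol barrier in electronic energy above the minimum at the reactant end of the path at ωB97M-V/def2-TZVP//B3LYP-D3(BJ)/def2-SVP in the gas phase. The blind forecast of 22.0 kcal/mol for the barrier in electronic energy above the minimum at the reactant end of the path at ωB97M-V/def2-TZVP//B3LYP-D3(BJ)/def2-SVP in the gas phase came out 15.3 kcal/mol too high. Between the two ends of the step stands a 4.8 kcal/mol reaction energy in electronic energy between the minima at the two ends of the path at ωB97M-V/def2-TZVP//B3LYP-D3(BJ)/def2-SVP in the gas phase. At this level the step is more uphill than the nearly thermoneutral reaction that the forecaster expected.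

What remains is the bonding at the top of the climb, and charges are IAO charges and bond orders are Wiberg bond orders in the IAO basis, at B3LYP-D3(BJ)/def2-SVP. The two silicon contacts show a bond order of 0.53 for Si6-O8 at the transition state and a bond order of 0.42 for Si6-N1. Around C3 the structure has a bond order of 1.59 for N1-C3 and a bond order of 1.22 for C3-O8.

The atoms can be read from one end of the path to the saddle. Si6 has a charge of 0.87 e on Si6 at the reactant end of the path, then a charge of 0.91 e on Si6 at the transition state. N1 has a charge of -0.43 e on N1 at the reactant end of the path, then a charge of -0.34 e on N1 at the transition state. O8 has a charge of -0.48 e on O8 at the reactant end of the path, then a charge of -0.54 e on O8 at the transition state.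

How far has each bond come? Si6-O8 stands at 68% of its change in bond order, and Si6-N1 stands at 55% of its change in bond order. On average the two forming and breaking bonds stand at 61% of their change in bond order. As to the look of the transition state, the blind forecast that the transition state would be central does not hold: this is a late transition state.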